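Notes to self, structures first. In `O=[C:7]1[O:1][C@@H:8]2[CH:11]=[CH:9][C@@:2]1(F)[CH:6]=[C:10]2c1ccco1>>O=[C:7]=[O:1].F[c:2]1[cH:9][cH:11][cH:8][c:10](-c2ccco2)[cH:6]1`, fluorine sits on C2, and a furan ring, joined through the carbon beside its ring oxygen, sits on C10, one bond away from the reacting atom C8.

As drawn, from left to right, this step is a retro-Diels-Alder loss of carbon dioxide from the bicyclic adduct of a 2-pyrone and an alkyne.

The left side is one molecule, a bridged ring system with C2 and C8 as its bridgeheads. Three two-atom bridges join them: C7 and O1, a lactone link with a carbonyl oxygen on C7; C9 and C11, doubly bonded to each other; C6 and C10, also doubly bonded. C2 bears no hydrogen, and its four partners are fluorine, C7, C9 and C6. C8 bears one hydrogen, and its other partners are O1, C11 and C10.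

The right side is two molecules. One is carbon dioxide, built from C7, O1 and the carbonyl oxygen. The other is a benzene ring of six carbons, running C2, C9, C11, C8, C10, C6 and back to C2, and C6 stands between the fluorine-bearing carbon and the furan-bearing carbon.

C2-C7 breaks, and C8-O1 breaks. No pair of atoms that stands apart on the left is bonded on the right. O1-C7, a single bond in the lactone, rises to a double bond. C9-C11 and C6-C10, drawn double on the left, and C2-C9, C2-C6, C11-C8 and C8-C10, drawn single there, become bonds of the benzene ring.

One set of geometries, optimised at B3LYP-D3(BJ)/def2-SVP, serves both levels; all energies are electronic energies in the gas phase; each reaction energy is taken between the separate, relaxed molecules of the two sides. For this step the calculation gives a reaction energy of -49.5 kcal/mol at M06-2X/def2-TZVP and of -46.9 kcal/mol at ωB97M-V/def2-TZVP, a shift of +2.6 kcal/mol. Among the 367 steps counted for this class, the same change of level shifts the reaction energy by +2.7 kcal/mol in the median, by +2.4 kcal/mol to +3.2 kcal/mol in eight of ten; this step is among those counted and lies inside that span. As to a further step of the class, add 2.7 kcal/mol to the value at M06-2X/def2-TZVP, and the result estimates its reaction energy at ωB97M-V/def2-TZVP, with a margin of 0.5 kcal/mol, that span's farthest reach from its median; the margin is on the shift between the two levels alone, not on how accurate either level is. This step by the rule: -49.5 kcal/mol plus 2.7 kcal/mol comes to -46.8 kcal/mol; the value computed at ωB97M-V/def2-TZVP is -46.9 kcal/mol; 0.1 kcal/mol apart, inside the margin.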